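Bonds to make, reading `Cl[C:2]#[N+:3][N-:4]c1ccccc1.[CH2:5]=[O:9]>>Cl[C:2]1=[N:3][N:4](c2ccccc2)[CH2:5][O:9]1`: C2-O9 forms and N4-C5 forms, and those two are what the drawing adds. Nothing drawn comes apart here; every atom keeps the neighbours it started with, and some take on new ones.

Partners next. One is `Cl[C:2]#[N+:3][N-:4]c1ccccc1`, a chain of C2, N3 and N4. A chlorine atom sits on C2 and a phenyl group on N4. C2 is triple-bonded to N3, N3 carries the formal plus charge and N4 the formal minus charge. The other partner is `[CH2:5]=[O:9]`, formaldehyde: C5 double-bonded to O9, with two hydrogens on C5 and nothing else on either atom. The product is `ClC1=NN(c2ccccc2)CO1`.

The step drawn here, read from left to right, is a 1,3-dipolar cycloaddition of a nitrile imine to a carbonyl group.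

Now the account of the step, atom by atom, so I can redraw it from memory. The two ends of the chain, C2 and N4, are the atoms that take on new partners, and N3 in the middle gets none. The two atoms of the carbonyl group each take one end: O9 goes to C2, and C5 goes to N4. Note the pairing, since it is easy to draw the wrong way round: oxygen on the carbon that holds the chlorine, methylene carbon on the nitrogen that holds the phenyl group.

Bond by bond: C2-N3 is drawn triple in the reactant and double in the product. O9-C5 drops to a single bond. N3 and N4 stay joined. Both C2-O9 and N4-C5 form in the same step, and the ring that closes runs C2, N3, N4, C5, O9 and back to C2. At the saddle point the reacting atoms form a ring of five atoms.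

What each reacting atom bears in the product: C2 keeps its chlorine and now has O9 as well, N3 has only C2 and N4 as neighbours, N4 has N3, the phenyl group and C5, and C5 has N4, O9 and its two hydrogens. The product carries no formal charges.

At B3LYP-D3(BJ)/def2-SVP in the gas phase: electronic energies, counted from the complex of the two partners; a bond's progress is the share made of its change in Wiberg bond order between the path's two ends. The step has a barrier of 5.3 kcal/mol and a reaction energy of -53.1 kcal/mol. The saddle point in numbers: C2-O9 2.14 Å (bond order 0.21) and N4-C5 2.18 Å (bond order 0.29). At the saddle point the two forming bonds have come 23% of their way on the mean; its class, 66 steps computed alike, has a median of 26%, with eight of ten from 24% to 29%: this step lies at the lower edge of that span, within a point of its end. Halved at the median of their reaction energies, -43.4 kcal/mol, these steps show a median of 26% at the saddle points of the more downhill half and of 26% in the other half: within a point of each other: in this class the two halves do not part; this step is of the more downhill half. Three classes computed alike, in the order of their median reaction energies, each with that median and with the median of how far the bonds have come at its saddle points: this step's class, 66 steps: -43.4 kcal/mol, 26%; a Chapman rearrangement, 144 steps: -18.8 kcal/mol, 46%; a 1,3-dipolar cycloaddition of nitrous oxide to an alkene, 79 steps: +0.9 kcal/mol, 42%. In this step's class the bonds have come within 3 points of the class's median in eight of ten or more of the steps: so much to allow for on a next step of the class. At the more reliable ωB97M-V/def2-TZVP the median reaction energy for the 1,3-dipolar cycloaddition of nitrous oxide to an alkene would be about -5 kcal/mol in place of +0.9 kcal/mol, so over half of the steps counted for it are downhill, not uphill.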